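Reacting ends first, as drawn in `CC(=O)O/[CH:8]=[CH:1]/[CH:4]=[CH:3]/C.FC(F)C[CH:2]=[O:9]>>CC(=O)O[C@@H:8]1[CH:1]=[CH:4][C@H:3](C)[O:9][C@@H:2]1CC(F)F`: C8 carries the acetoxy group through its oxygen, C3 carries a methyl group, and C2, the aldehyde carbon, carries a methylene linked to a carbon with two fluorines. C1 and C4, the inner carbons of the chain, carry only hydrogen.

Reading across the arrow, C8-C2 forms and C3-O9 forms. C8, C1, C4, C3, O9 and C2 end up in a six-membered ring. C1-C4 rises to a double bond, C8-C1 drops to a single bond, C4-C3 drops to a single bond and C2-O9 drops to a single bond. As drawn, from left to right, this step is a hetero-Diels-Alder reaction of a diene with a heterodienophile.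

The saddle point and the minima on both sides were optimised at B3LYP-D3(BJ)/def2-SVP in gas phase; every other level here is a single point on those structures. At the saddle point the reacting atoms form a ring of six atoms, and the shape is endo. How high is the barrier at each level? How large is the reaction energy at each? And how far does each barrier stand from the one at the geometry's own level?

Note to self: unless something else is named, an energy here is an electronic energy at B3LYP-D3(BJ)/def2-SVP in the gas phase and a barrier is counted from the separated molecules. The reference number is a barrier that comes to 14.6 kcal/mol above the separated molecules, in electronic energy at B3LYP-D3(BJ)/def2-SVP in the gas phase. The single points start with a barrier that comes to 24.7 kcal/mol above the separated molecules, in electronic energy at B3LYP/6-31G(d)//B3LYP-D3(BJ)/def2-SVP in the gas phase. The second single point yields a barrier that comes to 20.3 kcal/mol above the separated molecules, in electronic energy at B3LYP-D3(BJ)/def2-TZVP//B3LYP-D3(BJ)/def2-SVP in the gas phase. Switching to the other family of levels, the calculation has a barrier that comes to 19.5 kcal/mol above the separated molecules, in electronic energy at M06-2X/6-311+G(d,p)//B3LYP-D3(BJ)/def2-SVP in the gas phase. The last single point brings a barrier that comes to 21.9 kcal/mol above the separated molecules, in electronic energy at M06-2X/def2-TZVP//B3LYP-D3(BJ)/def2-SVP in the gas phase.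

Now the two ends of the step, in the same order of levels. The reference here is a -28.2 kcal/mol reaction energy between the separate, relaxed molecules of the two sides, in electronic energy at B3LYP-D3(BJ)/def2-SVP in the gas phase. The single points open with a -19.9 kcal/mol reaction energy between the separate, relaxed molecules of the two sides, in electronic energy at B3LYP/6-31G(d)//B3LYP-D3(BJ)/def2-SVP in the gas phase. Next stands a -21.8 kcal/mol reaction energy between the separate, relaxed molecules of the two sides, in electronic energy at B3LYP-D3(BJ)/def2-TZVP//B3LYP-D3(BJ)/def2-SVP in the gas phase. The third entry is a -31.8 kcal/mol reaction energy between the separate, relaxed molecules of the two sides, in electronic energy at M06-2X/6-311+G(d,p)//B3LYP-D3(BJ)/def2-SVP in the gas phase. The last entry is a -29.8 kcal/mol reaction energy between the separate, relaxed molecules of the two sides, in electronic energy at M06-2X/def2-TZVP//B3LYP-D3(BJ)/def2-SVP in the gas phase.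

Back to the barrier, each single point against the reference, for later lookup. Opening the list, set against B3LYP-D3(BJ)/def2-SVP, B3LYP/6-31G(d)//B3LYP-D3(BJ)/def2-SVP raises the barrier, counted from the separated molecules, by 10.1 kcal/mol; both barriers are in electronic energy in the gas phase. Next, set against B3LYP-D3(BJ)/def2-SVP, B3LYP-D3(BJ)/def2-TZVP//B3LYP-D3(BJ)/def2-SVP raises the barrier, counted from the separated molecules, by 5.7 kcal/mol; both barriers are in electronic energy in the gas phase. For the third single point, set against B3LYP-D3(BJ)/def2-SVP, M06-2X/6-311+G(d,p)//B3LYP-D3(BJ)/def2-SVP raises the barrier, counted from the separated molecules, by 4.9 kcal/mol; both barriers are in electronic energy in the gas phase. And for the last one, set against B3LYP-D3(BJ)/def2-SVP, M06-2X/def2-TZVP//B3LYP-D3(BJ)/def2-SVP raises the barrier, counted from the separated molecules, by 7.3 kcal/mol; both barriers are in electronic energy in the gas phase.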